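A: Look at `CO[C:8](=[CH2:7])[O:9][CH2:5][C:3](C(C)(C)C)=[CH2:1]` as drawn. C8 carries a methoxy group and the methylene C7, and through O9 it is tied to the methylene C5. C3 bears the tert-butyl group and the terminal methylene C1.
B: Which bonds have to change to reach `CO[C:8]([CH2:7][CH2:1][C:3](C(C)(C)C)=[CH2:5])=[O:9]`?
A: C7-C1 forms and O9-C5 breaks. C8-O9 rises to a double bond, as does C5-C3. C7-C8 drops to a single bond, and so does C3-C1. The reacting atoms form a ring of six atoms at the transition state, and its shape is a boat.
B: What would one say from the structures alone?
A: The forecaster reasoned that the methoxy oxygen on C8 pushes electron density toward C7 and eases the new bond to C1. It thought that the developing carbonyl is stabilised by the same group, so the climb should be easier than for a plain allyl vinyl ether. The forecaster judged that the tert-butyl group on C3 would matter little to the barrier. It expected the boat to suffer from eclipsing across the ring and from poorer alignment with the breaking bond, and it expected a penalty over the chair for that. For the reaction energy, the forecaster argued that trading a carbon-carbon pi bond for a carbon-carbon sigma bond and an ester carbonyl should release a great deal of energy.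
B: Fix the convention before any energy.
A: Here it is: unless something else is named, an energy here is an electronic energy at ωB97M-V/def2-TZVP on geometries from B3LYP-D3(BJ)/def2-SVP in the gas phase, and a barrier is counted from the reactant at its lowest located minimum. For this boat saddle point the calculation finds a 30.4 kcal/mol barrier in electronic energy above the reactant at its lowest located minimum at ωB97M-V/def2-TZVP//B3LYP-D3(BJ)/def2-SVP in the gas phase.
B: And the estimate of that climb?
A: The blind forecast of 28.0 kcal/mol for the barrier in electronic energy above the reactant at its lowest located minimum at ωB97M-V/def2-TZVP//B3LYP-D3(BJ)/def2-SVP in the gas phase came out 2.4 kcal/mol too low.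
B: Now go through the kinds of energy.
A: With vibrations included, going from electronic energy to electronic energy with zero-point energy at B3LYP-D3(BJ)/def2-SVP in the gas phase lowers the barrier, counted from the reactant at its lowest located minimum, by 1.6 kcal/mol. One kind further, going from electronic energy to enthalpy at B3LYP-D3(BJ)/def2-SVP in the gas phase lowers the barrier, counted from the reactant at its lowest located minimum, by 1.8 kcal/mol. With the harmonic entropy added, going from electronic energy to free energy (harmonic, 1 atm) at B3LYP-D3(BJ)/def2-SVP in the gas phase lowers the barrier, counted from the reactant at its lowest located minimum, by 1.1 kcal/mol.
B: What is the treatment of low modes after Grimme?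
A: Each vibration's entropy is placed between that of a harmonic oscillator and that of a free rotor, closer to the rotor the softer the vibration, while zero-point energy and enthalpy stay harmonic.
B: What does it do here?
A: In this case going from electronic energy to free energy (low modes after Grimme, 1 atm) at B3LYP-D3(BJ)/def2-SVP in the gas phase lowers the barrier, counted from the reactant at its lowest located minimum, by 1.4 kcal/mol.
B: And the other standard state?
A: The harmonic treatment then yields a 29.3 kcal/mol barrier in free energy (harmonic, 1 M) above the reactant at its lowest located minimum at ωB97M-V/def2-TZVP//B3LYP-D3(BJ)/def2-SVP in the gas phase.
B: That leaves the two sides of the equation.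
A: On the energy of reaction, the blind forecast of -24.0 kcal/mol for the reaction energy in electronic energy between the separate, relaxed molecules of the two sides at ωB97M-V/def2-TZVP//B3LYP-D3(BJ)/def2-SVP in the gas phase came out 11.2 kcal/mol too high.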